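`[RhH:4]<-1(<-[P](C(C)(C)C)(C(C)(C)C)C(C)(C)C)(<-[C-]#[O+])(<-[CH2:5]=[CH:1]1c1cnccc1-c1c(C2CC2)nc(N)nc1)<-[C-:2]#[O+]`

The groups around Rh4 come first, and here is the step: `[RhH:4]<-1(<-[P](C(C)(C)C)(C(C)(C)C)C(C)(C)C)(<-[C-]#[O+])(<-[CH2:5]=[CH:1]1c1cnccc1-c1c(C2CC2)nc(N)nc1)<-[C-:2]#[O+]>>[Rh:4](<-[P](C(C)(C)C)(C(C)(C)C)C(C)(C)C)(<-[C-:2]#[O+])(<-[C-]#[O+])[C@H:1]([CH3:5])c1cnccc1-c1cnc(nc1C1CC1)N`. The ligands of Rh4 at the start include tri-tert-butylphosphine and two carbon monoxide ligands. H4 sits on Rh4 too, and the alkene C1-C5 holds on side-on through both carbons. C1 carries a pyridine ring, and the neighbouring carbon of that pyridine carries a pyrimidine ring with a cyclopropyl group and an amino group. The step is a hydride shift from rhodium to the end carbon of a bound alkene. As drawn, C5-H4 forms, and Rh4-H4 and Rh4-C5 break. The alkene starts turned across the bond from Rh4 to H4 and must line up on the way. Both energies and geometries were obtained with OrbMol v2, which is a neural network potential.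

The forecaster had the drawing, the kind of step and a note on the starting form, and no number. It read the start as a crowded rhodium hydride whose carbon monoxides pulled electron density away, which left the alkene held only moderately and the hydride fairly mobile. It counted the cost of turning the alkene into the plane of the Rh4-H4 bond as part of the barrier, on top of the migration itself. Keeping C1 on the metal beside the tert-butyl groups, with the pyrimidine ring adding to the crowding, pushed its barrier above that of a small alkene, despite some help from the pyridine ring for the growing metal-carbon bond. For the end, it weighed the new carbon-hydrogen bond and a stronger metal-alkyl link against the lost alkene conjugation, the lost metal-alkene bond and a strained branched alkyl, and settled on a mildly downhill step. It also pictured an early, compact saddle, with Rh4-H4 stretched only a little and C5-H4 still long, as hydrogen moves readily while it stays bound to the metal.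

Now for the calculation, energies before geometry. OrbMol v2 imitates ωB97M-V/def2-TZVPD, and a small network trained at this level on similar steps corrected its electronic energies. Zero-point energy is missing from the electronic energies, and a hydrogen moves in this step. Counting starts at the starting form, in gas-phase electronic energy. The path passes through a saddle point 16.7 kcal/mol above the start. The barrier is that of one initial conformer. Forms with the ligands rearranged were not computed. The end lies 1.6 kcal/mol below the start. On the barrier the forecaster gave 13.0 kcal/mol, which is 3.7 kcal/mol too low. On end minus start the forecaster said -3.0 kcal/mol, which is 1.4 kcal/mol too low.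

Next come the atoms around the moving hydrogen. At the start Rh4-H4 is 1.54 Å, at the saddle point 1.62 Å. The guess for Rh4-H4 at the saddle, 1.64 Å, lay 0.02 Å too long. C5-H4 is 1.51 Å in the transition structure and 1.09 Å at the end. The forecast of 1.75 Å for C5-H4 in the transition structure ended up 0.24 Å too long. The remaining distances and the angle complete the picture of the saddle point. Rh4-C5 is 2.25 Å at the saddle. At the saddle point Rh4-C1 stands at 2.19 Å. At the saddle point C1-C5 measures 1.44 Å; it is 1.39 Å at the start and 1.53 Å at the end. Rh4-C2 is 1.93 Å at the start and 1.98 Å at the saddle. At the transition state the angle C1-Rh4-H4 comes to 74°.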